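Bonds to track in `C[Si:8](C)(C)[N:7](C1CC1)[CH:6]=[O:5]>>C[Si:8](C)(C)[O:5]/[CH:6]=[N:7]/C1CC1`: Si8-O5 is new on the product side, Si8-N7 is gone. The step drawn here, read from left to right, is a 1,3-shift of a silyl group from nitrogen to oxygen.

Now the molecules, for later me. The left-hand one is a formamide. N7 has three partners: Si8 of a trimethylsilyl group, a carbon of a cyclopropyl group, and the formyl carbon C6. Three methyl groups complete the silicon. The cyclopropyl group is a three-membered ring of carbons. C6 carries one hydrogen and is double-bonded to O5, and on this side O5 is bonded to C6 alone. The chain N7, C6, O5 is the frame to keep in mind, with C6 in the middle. Neither side carries a formal charge, and the two molecules are isomers.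

The right-hand one is a silyl imidate. O5 now links Si8 to C6 through two single bonds. N7 is down to two partners, C6 and the cyclopropyl carbon. Beyond the two silicon bonds, the drawing changes two more: C6-O5 drops to a single bond and N7-C6 rises to a double bond. That double bond is drawn E, with O5 and the cyclopropyl carbon on opposite sides of it.

Reaction energies are differences between the reactant and the product, each at its lowest located minimum; electronic energies in the gas phase are used throughout; both levels are run on one set of geometries, from B3LYP-D3(BJ)/def2-SVP. This step's reaction energy reads 0.3 kcal/mol at M06-2X/def2-TZVP and 1.0 kcal/mol at ωB97M-V/def2-TZVP; that is a shift of +0.7 kcal/mol. For this class (198 counted steps), the median shift is +0.9 kcal/mol and eight of ten fall between +0.5 kcal/mol and +1.4 kcal/mol; among those counted, this step lies inside that span. With a further step of this class in hand, add 0.9 kcal/mol to its reaction energy at M06-2X/def2-TZVP to estimate the one at ωB97M-V/def2-TZVP; the margin is 0.5 kcal/mol, that span's farthest reach from its median; such a margin covers the move from one level to the other and says nothing of the error left at the second. This step by the rule: 0.3 kcal/mol plus 0.9 kcal/mol comes to 1.2 kcal/mol, where ωB97M-V/def2-TZVP gives 1.0 kcal/mol, 0.2 kcal/mol away, inside the margin.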